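The cyclopropyl member: `C1CC1[C@@H:2]([CH:4]=[CH2:7])[S:6][C:3]#[N:8]>>C1CC1/[CH:2]=[CH:4]/[CH2:7][N:8]=[C:3]=[S:6]`

The cyclopentyl member: `C1CCC([C@@H:2]([CH:4]=[CH2:7])[S:6][C:3]#[N:8])C1>>C1CCC(/[CH:2]=[CH:4]/[CH2:7][N:8]=[C:3]=[S:6])C1`

Read from left to right, both reactions drawn here are of one class: each is a [3,3]-sigmatropic rearrangement of an allylic cyanate or thiocyanate to an isocyanate or isothiocyanate.

What stays the same in both reactions is the reacting core. C2 is a stereocentre carrying one hydrogen, the ring group, a vinyl unit and the thiocyanate group. The vinyl unit is C4 double-bonded to the methylene end C7. The thiocyanate group is attached through S6, and S6 is joined to C3, which has a triple bond to N8. In the cyclopropyl member and the cyclopentyl member alike, N8-C7 forms and S6-C2 breaks in the same step. As drawn, C3-S6 rises to a double bond, N8-C3 goes from triple to double, C2-C4 rises to a double bond, and C4-C7 drops to a single bond. C2, C4, C7, N8, C3 and S6 make up the ring of six atoms at the transition state. The one changed group is the ring on C2: the cyclopropyl member carries a ring of three carbons there, the cyclopentyl member a ring of five. That ring is bonded directly to C2, an atom that loses a bond. Each product is an allylic isothiocyanate: N8 is now on the methylene C7, C3 stands between N8 and S6, and the ring group stands on C2 at a trans double bond.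

Every barrier below is an electronic energy in the gas phase; the two barriers have one kind of zero: the reactant at its lowest located minimum; no structure is optimised anew for either level: the geometries are those of B3LYP-D3(BJ)/def2-SVP; a gap is called only where it is larger than 1.0 kcal/mol.

At B3LYP/def2-SVP, the cyclopropyl member has a barrier of 15.2 kcal/mol and the cyclopentyl member one of 16.7 kcal/mol; the gap is 1.5 kcal/mol, and the lower barrier is the cyclopropyl member's.

The barriers at B3LYP-D3(BJ)/def2-SVP are 14.2 kcal/mol for the cyclopropyl member and 16.3 kcal/mol for the cyclopentyl member: the two lie 2.1 kcal/mol apart, and the cyclopropyl member has the lower barrier.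

Set against B3LYP/def2-SVP, B3LYP-D3(BJ)/def2-SVP moves the cyclopropyl member's barrier by -1.0 kcal/mol and the cyclopentyl member's by -0.4 kcal/mol; the gap between the two, counted as the cyclopentyl member's barrier less the cyclopropyl member's, changes from +1.5 kcal/mol to +2.1 kcal/mol, by 0.6 kcal/mol.

With 206 pairs of 148 reactions of this class counted, the sizes of the moves have these medians: 1.5 kcal/mol for a barrier, 0.5 kcal/mol for a gap; for eight of ten gaps the move is 1.2 kcal/mol or less; counted over the 144 pairs whose gap is called at B3LYP/def2-SVP: the same order at B3LYP-D3(BJ)/def2-SVP in 132, the other order in none, too close to call in 12; this pair is one of those counted.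

With a further pair of the class in view, the estimate of the gap at B3LYP-D3(BJ)/def2-SVP is the gap at B3LYP/def2-SVP, to within 1.2 kcal/mol in eight cases of ten; against a gap's 0.5 kcal/mol, a barrier's own median move is 1.5 kcal/mol: twice as much or more; these numbers leave aside how near either level comes to the truth.

Here the gap moves by 0.6 kcal/mol and so lies within the 1.2 kcal/mol that eight of ten keep; the pair's order holds: the cyclopropyl member has the lower barrier at B3LYP/def2-SVP and at B3LYP-D3(BJ)/def2-SVP.

How often such an estimate holds was counted on some computed cases of the class; for further cases it may hold less often.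

Outside that comparison, on the same geometries, the more reliable ωB97M-V/def2-TZVP gives barriers of 23.5 kcal/mol for the cyclopropyl member and 24.8 kcal/mol for the cyclopentyl member.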